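Start with the drawing: `[CH:3]#[N+:6][NH-:5].C[C:2]#[C:7]c1ccccc1Cl>>C[c:2]1[nH:5][n:6][cH:3][c:7]1-c1ccccc1Cl`. On the alkyne, C2 carries a methyl group and C7 carries a phenyl ring with a chlorine on the ring carbon next to the point of attachment. The other partner, `[CH:3]#[N+:6][NH-:5]`, is a bare chain of three atoms: C3 carries one hydrogen, N6 in the middle has the plus charge, and N5 carries one hydrogen and the minus charge. No other group sits on these atoms. Two bonds form, C3-C7 and N5-C2. The product is a five-membered ring with the methyl group on C2, next to N5, and the chlorophenyl ring on C7, next to C3.

The step drawn here, read from left to right, is a 1,3-dipolar cycloaddition of a nitrile imine to an alkyne.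

Anyone planning this reaction asks two plain things. How high is the climb to the transition state? And when somebody quotes "the barrier", which number is meant?

To pin that down, here the level is ωB97M-V/def2-TZVP//B3LYP-D3(BJ)/def2-SVP in the gas phase, energies are told in electronic energy and a barrier is measured from the separated molecules, save where something else is named. The bare climb comes out as a 10.2 kcal/mol barrier in electronic energy above the separated molecules at ωB97M-V/def2-TZVP//B3LYP-D3(BJ)/def2-SVP in the gas phase. Counting zero-point energy, the step shows an 11.3 kcal/mol barrier in electronic energy with zero-point energy above the separated molecules at ωB97M-V/def2-TZVP//B3LYP-D3(BJ)/def2-SVP in the gas phase. The enthalpy version is a 10.8 kcal/mol barrier in enthalpy above the separated molecules at ωB97M-V/def2-TZVP//B3LYP-D3(BJ)/def2-SVP in the gas phase. On that move, going from electronic energy to enthalpy at B3LYP-D3(BJ)/def2-SVP in the gas phase moves the barrier, counted from the separated molecules, by 0.6 kcal/mol: the two values count as about the same.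

The barrier that enters the rate constant of a step is the price of reaching the transition state at a given temperature, with heat and entropy weighed together.

For that quantity, with every mode treated as harmonic, the step shows a 23.0 kcal/mol barrier in free energy (harmonic, 1 atm) above the separated molecules at ωB97M-V/def2-TZVP//B3LYP-D3(BJ)/def2-SVP in the gas phase. The shift behind it is plain: going from electronic energy to free energy (harmonic, 1 atm) at B3LYP-D3(BJ)/def2-SVP in the gas phase raises the barrier, counted from the separated molecules, by 12.8 kcal/mol. Handling the low modes after Grimme gives a 23.4 kcal/mol barrier in free energy (low modes after Grimme, 1 atm) above the separated molecules at ωB97M-V/def2-TZVP//B3LYP-D3(BJ)/def2-SVP in the gas phase. For that treatment, going from electronic energy to free energy (low modes after Grimme, 1 atm) at B3LYP-D3(BJ)/def2-SVP in the gas phase raises the barrier, counted from the separated molecules, by 13.2 kcal/mol.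

The standard state is one more choice to make. The harmonic treatment then gives a 21.1 kcal/mol barrier in free energy (harmonic, 1 M) above the separated molecules at ωB97M-V/def2-TZVP//B3LYP-D3(BJ)/def2-SVP in the gas phase. The Grimme treatment gives a 21.5 kcal/mol barrier in free energy (low modes after Grimme, 1 M) above the separated molecules at ωB97M-V/def2-TZVP//B3LYP-D3(BJ)/def2-SVP in the gas phase.

Where does the step lead? The path shows a -98.2 kcal/mol reaction energy in electronic energy between the minima at the two ends of the path at B3LYP-D3(BJ)/def2-SVP in the gas phase. It also shows a -103.1 kcal/mol reaction energy in electronic energy between the minima at the two ends of the path at ωB97M-V/def2-TZVP//B3LYP-D3(BJ)/def2-SVP in the gas phase.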